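Take the step `C/[C:2](C[NH:6][C:4]#N)=[N:9]\N>>C[C:2]1([N:9](N)[C:4]#N)C[NH:6]1` and read the groups off it with me. C2 carries a methyl group and a methylene group and is double-bonded to N9; N9 carries an amino group; N6, bonded to that methylene group, carries a hydrogen and the cyano group whose carbon is C4. This step is classed by the bonds that change in it: two carbon-nitrogen bonds form, a carbon-nitrogen bond breaks and a carbon-nitrogen double bond becomes a single bond; the other members are steps that start from one molecule, taken from a public data set and computed anew, that share this pattern. The class takes in which changing bonds share an atom and leaves out all else in a structure; in size the members go up to 10 non-hydrogen atoms. What are you looking at in the reactant? It is the hydrazone of a ketone, with a cyanamide nitrogen, N6, one methylene carbon away from C2. Which bonds must change to reach the product? N6-C2 forms, linking that nitrogen to the hydrazone carbon. N6-C4 breaks, and the cyano group leaves N6. N9-C4 is the new bond that takes it up. C2-N9 drops to a single bond. At the saddle point, you have N6, C2, N9 and C4 in a ring of four atoms. And what is new in the product? You now have an aziridine, a three-membered ring of C2, N6 and the methylene carbon. In it, C2 bears the methyl group and N9, N9 bears the amino group and the cyano group, and N6 bears its hydrogen. Both barriers are electronic energies in the gas phase, counted from the minimum at the reactant end of the path, on geometries from B3LYP-D3(BJ)/def2-SVP. From M06-2X/def2-TZVP to ωB97M-V/def2-TZVP this step's barrier goes from 84.5 kcal/mol to 82.2 kcal/mol: by -2.3 kcal/mol. Among the 105 steps of its class computed alike the median move is -0.8 kcal/mol; between -2.0 kcal/mol and +0.4 kcal/mol lie eight of ten: this step lies under the lower end of that span. A median move of -0.8 kcal/mol is less than the scatter around it: the allowance counts for more than the median; take the barrier at M06-2X/def2-TZVP of a next step computed alike and add the median of its class; the barrier at ωB97M-V/def2-TZVP should lie within 1.2 kcal/mol of that: of the steps counted, eight of ten or more bear that out. Left as it stands, this step's 84.5 kcal/mol at M06-2X/def2-TZVP lies 2.3 kcal/mol from its barrier at ωB97M-V/def2-TZVP; with the median added the sum reads 83.7 kcal/mol and misses by 1.5 kcal/mol: outside the allowance. The 105 steps counted include this step.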